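How does the dimethylsilyl group get from its ring carbon to the neighbouring carbon that holds the phenyl group?

Let us take that slowly, and begin with what the drawing tells us: `C[SiH:6](C)[C@H:5]1[CH:2]=[CH:9][CH:3]=[C:1]1c1ccccc1>>C[SiH:6](C)[C@@:1]1(c2ccccc2)[CH:5]=[CH:2][CH:9]=[CH:3]1`. On the left, C5 carries a hydrogen and the dimethylsilyl group, bonded through Si6. Its ring neighbour C1 carries the phenyl group. The ring has five carbons, in the order C5, C2, C9, C3, C1, and it is drawn with double bonds between C2 and C9 and between C3 and C1. On the right, C1 holds both Si6 and the phenyl group, and C5 still has its hydrogen. The double bonds now stand between C5 and C2 and between C9 and C3. At silicon, Si6-C1 forms and Si6-C5 breaks. In the same step, C5-C2 and C3-C9 each rise to a double bond, while C1-C3 and C9-C2 each drop to a single bond.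

The step drawn here, read from left to right, is a [1,5]-sigmatropic shift of a silyl group around a cyclopentadiene ring.

Two conventions hold for all that comes next. The level is B3LYP-D3(BJ)/def2-SVP in the gas phase and the energies are given in electronic energy, unless something else is named; a barrier is counted from the minimum at the reactant end of the path. By bond order is meant the Wiberg bond order in the IAO basis, by charge the IAO charge.

The atoms to watch on the path are Si6, C5 and C1. Start with the distances from Si6 to those two carbons: at 1% of the stretch of the path in which the bonds change the electronic energy at B3LYP-D3(BJ)/def2-SVP in the gas phase is 6.8 kcal/mol above the minimum at the reactant end of the path, with Si6-C1 at 2.64 Å (bond order 0.06), Si6-C5 at 1.98 Å (0.73). The path has a single stage.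

Where does the transition state lie along the stretch in which these bonds change? The transition state lies at 50% of the stretch of the path in which the bonds change. And how far has each bond at Si6 come there? At the transition state, Si6-C5 and Si6-C1 are about equally far along. How high does the path go there? The calculation gives a barrier of 17.4 kcal/mol in electronic energy above the minimum at the reactant end of the path at B3LYP-D3(BJ)/def2-SVP in the gas phase. Beside it stands a barrier of 15.6 kcal/mol in electronic energy above the minimum at the reactant end of the path at ωB97M-V/def2-TZVP//B3LYP-D3(BJ)/def2-SVP in the gas phase.

Do Si6-C5 and Si6-C1 change together or one after the other? Along the path Si6-C5 and Si6-C1 change together. At which point does each of the two reach the middle of its change? Si6-C5 reaches half of its change at 49% of the stretch of the path in which the bonds change, and Si6-C1 reaches half of its change at 51% of that stretch.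

Now look once more at Si6, C5 and C1, towards the close of the stretch: at 99% of the stretch of the path in which the bonds change the electronic energy at B3LYP-D3(BJ)/def2-SVP in the gas phase is 9.2 kcal/mol above the minimum at the reactant end of the path, with Si6-C1 at 2.00 Å (bond order 0.66), Si6-C5 at 2.60 Å (0.08). The point at 99% of that stretch is not the path's end: its energy stands 2.0 kcal/mol above the minimum at the product end of the path. The step has a reaction energy of 7.2 kcal/mol in electronic energy between the minima at the two ends of the path at B3LYP-D3(BJ)/def2-SVP in the gas phase.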